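`CC[C@@H:5]([CH2:2][CH:3]=[CH2:7])[CH:1]=[CH2:6]>>CC/[CH:5]=[CH:1]/[CH2:6][CH2:7][CH:3]=[CH2:2]`

`CC(C)[C@@H:5]([CH2:2][CH:3]=[CH2:7])[CH:1]=[CH2:6]>>CC(C)/[CH:5]=[CH:1]/[CH2:6][CH2:7][CH:3]=[CH2:2]`

The two reactions shown share their class: either one, taken from left to right as drawn, is a Cope rearrangement.

In the ethyl member and the isopropyl member alike, the bond changes lie along the same chain of six labelled carbons: C7, C3, C2, C5, C1, C6. On the left-hand side of each stands a diene with double bonds C7-C3 and C1-C6, and with C2 and C5 joined by a single bond between them. On the right-hand side stands another diene, its double bonds C3-C2 and C5-C1 separated by C6 and C7. The new single bond is C7-C6, and C2-C5 is lost. C3-C2 and C5-C1 rise to double bonds; C7-C3 and C1-C6 drop to single bonds. The one group changed between the members stands on C5 on both sides: an ethyl group in the ethyl member, an isopropyl group in the isopropyl member. C5 is itself an atom whose bonds change: a stereocentre bonded to C2 and C1 on the left-hand side, and a doubly bonded carbon on the right-hand side, its group trans to C6 across C5-C1.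

Neither the kind of energy nor the medium changes: each number is an electronic reaction energy in the gas phase; which member has the lower, that is the more negative, reaction energy is said only for differences above 1.0 kcal/mol; structures are not part of the comparison: reactants and products are those optimised at B3LYP-D3(BJ)/def2-SVP for both levels; right-hand side less left-hand side, taken between the reactant and the product, each at its lowest located minimum: that is either member's reaction energy.

At B3LYP/def2-SVP, -3.9 kcal/mol is computed as the reaction energy of the ethyl member, -5.6 kcal/mol as that of the isopropyl member; the isopropyl member's reaction energy is the lower of the two, by 1.7 kcal/mol.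

At B3LYP-D3(BJ)/def2-SVP the reaction energy of the ethyl member is -2.4 kcal/mol and that of the isopropyl member -2.6 kcal/mol, 0.2 kcal/mol from each other: no lower member is named.

Subtracting the ethyl member's reaction energy from the isopropyl member's gives the energy of a formal exchange: the isopropyl member's reaction forwards, the ethyl member's backwards.

The step from B3LYP/def2-SVP to B3LYP-D3(BJ)/def2-SVP changes the reaction energy of the ethyl member by +1.5 kcal/mol and that of the isopropyl member by +3.0 kcal/mol; the difference between the two changes by 1.5 kcal/mol, from -1.7 kcal/mol to -0.2 kcal/mol.

For this class the count runs over 249 pairs, which draw on 192 reactions: signs aside, the median is 1.2 kcal/mol for a reaction energy's shift and 0.9 kcal/mol for a difference's change, and 1.7 kcal/mol bounds the change in eight pairs out of ten; of 201 pairs with a lower member at B3LYP/def2-SVP, that member is still the lower at B3LYP-D3(BJ)/def2-SVP in 160, the other one in 2, and the call is too close in 39; this pair was itself counted.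

In the case of one more pair from this class, take the difference at B3LYP-D3(BJ)/def2-SVP to be its value at B3LYP/def2-SVP: within 1.7 kcal/mol of that value eight times out of ten; the lower member stays the lower in 160 of 201 pairs that can be ranked; one reaction energy alone shifts by 1.2 kcal/mol in the median, more than the 0.9 kcal/mol of a difference but short of double; the counts compare one setting with the other and give no verdict on either level.

This pair's own difference changes by 1.5 kcal/mol between the two settings, within the rule's 1.7 kcal/mol; at B3LYP/def2-SVP the lower reaction energy belongs to the isopropyl member; at B3LYP-D3(BJ)/def2-SVP the call is too close.

How often such an estimate holds was counted on some computed cases of the class; for further cases it may hold less often.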